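Which groups sit on the reacting atoms? The reaction as drawn is `COC(=O)[N-:2]/[N+:4](C)=[N:1]/C.C[C:5]#[CH:3]>>COC(=O)[N:2]1[N:4](C)[N:1](C)[C:5](C)=[CH:3]1`. One reactant, `C/[N:1]=[N+:4](\C)[N-:2]C(=O)OC`, holds a chain of three nitrogens, running N2, N4, N1. N2 is a terminal nitrogen with a formal negative charge, and it carries the methoxycarbonyl group, attached through the carbonyl carbon. N4, the central nitrogen, has a formal positive charge and carries a methyl group. N1, the other terminal nitrogen, is double-bonded to N4 and carries a methyl group of its own. The other reactant, `[CH:3]#[C:5]C`, is propyne. Its internal alkyne carbon, C5, bears a methyl group, and its terminal alkyne carbon, C3, bears a hydrogen.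

What kind of step do these two structures make?

The step drawn here, read from left to right, is a 1,3-dipolar cycloaddition of an azimine to an alkyne.

Which atoms become joined? The two terminal nitrogens of the chain meet the two alkyne carbons. N1, with its methyl group, meets C5, which also bears a methyl group. N2, with its methoxycarbonyl group, meets C3, which bears the hydrogen. The new bond N1-C5 forms, and the new bond N2-C3 forms. No bond breaks in the drawn structures.

What becomes of the bonds already present between the reacting atoms? N1-N4 drops to a single bond. C5-C3 is drawn triple in propyne and double in the product. The formal charges on N2 and N4 are absent from the product as drawn.

What structure comes out? The product, `COC(=O)[N:2]1[CH:3]=[C:5](C)[N:1](C)[N:4]1C`, is a five-membered ring of three nitrogens and two carbons. Going round it, the atoms are N2, N4, N1, C5 and C3, and C3 is joined back to N2. Every group stays on the atom that bore it in the reactants: the methoxycarbonyl group on N2, a methyl group on each of N4, N1 and C5, and the hydrogen on C3.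

At B3LYP-D3(BJ)/def2-SVP in the gas phase: electronic energies, counted from the complex of the two partners; a bond's progress is the share made of its change in Wiberg bond order between the path's two ends.

15.1 kcal/mol is the barrier, -50.7 kcal/mol the reaction energy.

At the saddle point N1-C5 measures 2.24 Å (bond order 0.31) and N2-C3 measures 2.07 Å (bond order 0.35).

At the saddle point the two forming bonds have come 31% of their way on the mean; its class, 158 steps computed alike, has a median of 30%, with eight of ten from 28% to 32%: this step lies at the upper edge of that span, within a point of its end.

Cut in two at their median reaction energy, -51.5 kcal/mol, these steps stand so: the more downhill half has its saddle points at a median of 29%, the other half at 30%: within a point of each other: in this class the two halves do not part; this step is of the less downhill half.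

Beside two other classes computed alike, from the most downhill on, each with its median reaction energy and the median of how far the bonds have come at its saddle points: this step's own class, 158 steps: -51.5 kcal/mol, 30%; 657 steps of the kind a 1,3-dipolar cycloaddition of a diazo compound to an alkene: -23.3 kcal/mol, 34%; 210 steps of the kind an electrocyclic ring opening of a cyclobutene: -9.5 kcal/mol, 45%.

Eight of ten or more of the steps of this step's class keep within 2 points of its median; allow for as much on a next step of the class. At the more reliable ωB97M-V/def2-TZVP the median reaction energy for the 1,3-dipolar cycloaddition of a diazo compound to an alkene would be about -31 kcal/mol in place of -23.3 kcal/mol.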